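In `CC[C:6]#[N+:7][O-:2].COC(=O)[C:8]#[C:9]C(F)(F)F>>CC[c:6]1[n:7][o:2][c:8](C(=O)OC)[c:9]1C(F)(F)F`, the bonds that have to be made are C6-C9 and O2-C8, and the drawing shows no bond gone on the product side. The step drawn here, read from left to right, is a 1,3-dipolar cycloaddition of a nitrile oxide to an alkyne. One molecule on the left is the nitrile oxide, whose reacting end is a chain of three atoms: C6 is joined to N7 by a triple bond and N7 to O2 by a single bond, with a formal positive charge on N7 and a formal negative charge on O2. An ethyl group is the one substituent of this chain, and it stands on C6. The other molecule is the alkyne, in which C8 and C9 are joined by a triple bond. C8 carries a methyl ester group, bound through its carbonyl carbon, and C9 carries a trifluoromethyl group, so neither alkyne carbon bears a hydrogen. The product is one neutral molecule, an isoxazole, with a ring of five atoms in the sequence C6, N7, O2, C8, C9. The new bonds link the ethyl-bearing C6 to the trifluoromethyl-bearing C9, and O2 to the ester-bearing C8. The triple bonds C6-N7 and C9-C8 of the left side are ring bonds on the right, and N7-O2 is a ring bond as well. Each of the three ring carbons carries one substituent, while N7 and O2 carry none. The geometries come from B3LYP-D3(BJ)/def2-SVP and stay the same at both levels; each reaction energy is taken between the separate, relaxed molecules of the two sides; all energies are electronic energies in the gas phase. At M06-2X/def2-TZVP this step's reaction energy is -85.0 kcal/mol; at ωB97M-V/def2-TZVP it is -89.6 kcal/mol; that is a shift of -4.6 kcal/mol. Among the 231 steps counted for this class, the median shift is -4.8 kcal/mol and eight of ten fall between -5.4 kcal/mol and -3.9 kcal/mol; this step, one of those counted, lies inside that span. For a further step in this class, the reaction energy at ωB97M-V/def2-TZVP is estimated as the one at M06-2X/def2-TZVP less 4.8 kcal/mol, allowing 0.9 kcal/mol, that span's farthest reach from its median; it is the shift's spread that the margin measures: how near either level comes to the true value is another matter. For this step the rule yields -85.0 kcal/mol less 4.8 kcal/mol, that is -89.8 kcal/mol, against -89.6 kcal/mol at ωB97M-V/def2-TZVP; the difference, 0.2 kcal/mol, is inside the margin.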